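`C/[CH:7]=[CH:3]/[CH:1]=[CH2:4].O=C1C=C(Br)C(=O)[CH:8]=[CH:2]1`

Question: how high is the barrier of this step, when one saddle point can be quoted in several kinds of energy?

The ring in which the bonds change holds six atoms: C4, C1, C3 and C7 from the diene, C2 and C8 from the dienophile. The reaction as drawn is `C/[CH:7]=[CH:3]/[CH:1]=[CH2:4].O=C1C=C(Br)C(=O)[CH:8]=[CH:2]1>>C[C@@H:7]1[CH:3]=[CH:1][CH2:4][C@@H:2]2C(=O)C=C(Br)C(=O)[C@H:8]12`. As drawn, from left to right, this step is a Diels-Alder reaction. The methyl group stands on C7, and the bromine stands on the other carbon-carbon double bond of the dienophile's ring. C4-C2 forms and C7-C8 forms, and a new ring closes. C1-C3 rises to a double bond, while C4-C1, C3-C7 and C2-C8 each drop to a single bond. The saddle point in the calculation has the endo shape.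

How high does this saddle point stand, and what becomes of that figure as one kind of energy gives way to the next? For the numbers, what follows is electronic energy at ωB97M-V/def2-TZVP on geometries from B3LYP-D3(BJ)/def2-SVP in the gas phase wherever nothing else is named, with each barrier counted from the separated molecules. The calculation assigns the saddle point a 10.5 kcal/mol barrier in electronic energy above the separated molecules at ωB97M-V/def2-TZVP//B3LYP-D3(BJ)/def2-SVP in the gas phase.

With zero-point energy included, the same saddle point has a 12.3 kcal/mol barrier in electronic energy with zero-point energy above the separated molecules at ωB97M-V/def2-TZVP//B3LYP-D3(BJ)/def2-SVP in the gas phase. The next kind is enthalpy, with an 11.5 kcal/mol barrier in enthalpy above the separated molecules at ωB97M-V/def2-TZVP//B3LYP-D3(BJ)/def2-SVP in the gas phase.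

Next, going from electronic energy to free energy (harmonic, 1 atm) at B3LYP-D3(BJ)/def2-SVP in the gas phase raises the barrier, counted from the separated molecules, by 15.5 kcal/mol. The saddle point then carries a 26.0 kcal/mol barrier in free energy (harmonic, 1 atm) above the separated molecules at ωB97M-V/def2-TZVP//B3LYP-D3(BJ)/def2-SVP in the gas phase. The treatment of low modes is the next choice, and it brings a 26.8 kcal/mol barrier in free energy (low modes after Grimme, 1 atm) above the separated molecules at ωB97M-V/def2-TZVP//B3LYP-D3(BJ)/def2-SVP in the gas phase.

One choice remains, the standard state. The standard state for dissolved species refers every reactant and product to the same fixed concentration, in place of the fixed pressure of a gas. On that footing the harmonic treatment brings a 24.1 kcal/mol barrier in free energy (harmonic, 1 M) above the separated molecules at ωB97M-V/def2-TZVP//B3LYP-D3(BJ)/def2-SVP in the gas phase. The treatment of low modes after Grimme brings a 24.9 kcal/mol barrier in free energy (low modes after Grimme, 1 M) above the separated molecules at ωB97M-V/def2-TZVP//B3LYP-D3(BJ)/def2-SVP in the gas phase.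

Where does the path end? Its end is the bicyclic product `C[C@@H]1C=CC[C@@H]2C(=O)C=C(Br)C(=O)[C@H]12`. The step has a reaction energy in electronic energy between the minima at the two ends of the path at ωB97M-V/def2-TZVP//B3LYP-D3(BJ)/def2-SVP in the gas phase that comes to -37.7 kcal/mol. It also has a reaction energy in electronic energy between the minima at the two ends of the path at B3LYP-D3(BJ)/def2-SVP in the gas phase that comes to -31.8 kcal/mol.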